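`CC/[C:3](=[CH:4]/C)[O:8][B:6](C)C.[CH2:7]=[O:1]`

The ring of atoms in which the bonds change counts six, C3, C4, C7, O1, B6 and O8, in this reaction: `CC/[C:3](=[CH:4]/C)[O:8][B:6](C)C.[CH2:7]=[O:1]>>CC[C:3]([C@@H:4](C)[CH2:7][O:1][B:6](C)C)=[O:8]`. As drawn, from left to right, this step is an aldol addition of a boron enolate to an aldehyde over a ring of six in which boron passes from the enolate's oxygen to the aldehyde's. The left side holds two molecules. One is the enolate, in which O8 links the carbon-carbon double bond between C3 and C4 to B6, and B6 carries two methyl groups. C3 bears an ethyl group, C4 bears a methyl group and one hydrogen, and the ethyl and methyl groups are drawn trans across that double bond. The other molecule is formaldehyde, whose C7 carries two hydrogens and is double-bonded to O1. The right side holds one molecule, a ketone with its carbonyl group at C3 and O8. The ethyl group stands on one side of that carbonyl group, and C4 on the other. C4-C7 is a new bond, joining the two carbon skeletons. B6-O1 forms in the same step, and O8-B6 is lost. C3-O8 rises to a double bond, C4-C3 drops to a single bond, and O1-C7 drops to a single bond. C7 is now a methylene group joining C4 to O1, and C4 is drawn as a stereocentre with one configuration. Throughout this class two molecules become one; both reaction energies are taken between the separate, relaxed molecules of the two sides, the reactant side's energy being taken off the product side's; the level is B3LYP-D3(BJ)/def2-SVP in the gas phase, for geometries and harmonic frequencies too; 298.15 K, every species an ideal gas at 1 atm; the entropy term means minus the temperature times the entropy of the product side less that of the reactant side, so lost entropy shows as a plus. For this step the calculation gives a reaction energy of -35.3 kcal/mol in electronic energy and of -20.4 kcal/mol in free energy: its correction is +14.9 kcal/mol. By itself the entropy term is +11.4 kcal/mol: of two molecules' translation and rotation only one molecule's is left in the product; beside the entropy term stands +3.5 kcal/mol of zero-point energy and thermal enthalpy. Over 30,148 computed steps of every class in which two molecules become one (up to 28 non-hydrogen atoms), the middle one of the corrections is +18.1 kcal/mol; four in five stay between +16.0 kcal/mol and +19.8 kcal/mol; for a similar step of a class not counted here the rule by the count of molecules says: add 18.1 kcal/mol to its electronic reaction energy; margin 2.1 kcal/mol. That count is mostly of cycloadditions, though, and a whole class of any kind can lie outside its margin, often at about 15 kcal/mol. In this one class 70 steps are counted: median correction +16.3 kcal/mol, four fifths of them between +15.0 kcal/mol and +16.9 kcal/mol; the step told here stands under that range. The class's rule gives a further step's reaction energy in free energy as its electronic reaction energy plus 16.3 kcal/mol, and its margin is 1.3 kcal/mol, that range's farthest reach from its median, which covers at least four in five of the counted steps; the two margins come from how far the corrections scatter; the error of the level itself is in neither. The rule by the count of molecules, worked on this step, gives -17.2 kcal/mol where the calculation has -20.4 kcal/mol: 3.2 kcal/mol apart, outside that rule's margin of 2.1 kcal/mol. The class's rule, worked likewise: -35.3 kcal/mol plus 16.3 kcal/mol gives -19.0 kcal/mol, and that lies 1.4 kcal/mol from the computed -20.4 kcal/mol, outside the class's margin of 1.3 kcal/mol; on this step the class's rule is the closer of the two.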